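In `C/[N+:6]([CH2-:3])=[CH:8]\C#N.N#CC[CH:9]=[CH2:5]>>C[N:6]1[CH2:3][CH2:5][C@@H:9](CC#N)[C@H:8]1C#N` the bonds to make are C8-C9 and C3-C5, and C9-C5 and N6-C8 each drop to a single bond. The step drawn here, read from left to right, is a 1,3-dipolar cycloaddition of an azomethine ylide to an alkene. The ylide is the left-hand molecule. N6 carries a methyl group, the methylene end C3 and a double bond to C8; it bears the formal plus charge, and C3 bears the formal minus charge. C8 holds one hydrogen and a cyano group, drawn on the same side of that double bond as the methyl group, with C3 on the opposite side. So the two ylide carbons that take up new bonds are C3, with its two hydrogens, and C8, with its cyano group, and N6 stands between them. The partner is a terminal alkene. C5 is its methylene end, with two hydrogens; C9 holds one hydrogen and a cyanomethyl group. C3 pairs with C5 and C8 pairs with C9, so the methylene end of the ylide meets the methylene end of the alkene, and the cyano-bearing end of the ylide meets the substituted alkene carbon. No bond is drawn as breaking outright. The product is a neutral five-membered ring of N6, C3, C5, C9 and C8, with the formal charges gone: N6 is a ring amine nitrogen with its methyl group, and C8 and C9 are stereocentres, drawn with defined configuration, bearing the cyano and cyanomethyl groups. The transition state computed for this step has the endo shape. Barriers from the complex of the two partners, in electronic energy, in the gas phase, on geometries optimised at B3LYP-D3(BJ)/def2-SVP. From the separated molecules this step's barrier at B3LYP/def2-SVP reads 5.2 kcal/mol; they first bind to a complex 2.9 kcal/mol below them, and from that complex the barriers here are counted. Keep basis-set superposition in mind: with a double-zeta basis, partners that sit close use each other's basis functions, so the complex and the saddle point both come out a few kcal/mol too low relative to the separated molecules. From B3LYP/def2-SVP to B3LYP-D3(BJ)/def2-SVP this step's barrier goes from 8.1 kcal/mol to 5.7 kcal/mol: by -2.4 kcal/mol. That move has a median of -2.1 kcal/mol in its class (308 steps computed alike) and runs from -3.2 kcal/mol to -1.3 kcal/mol in eight of ten: this step lies inside that span. In eight of ten or more of these steps the class's median, added to the barrier at B3LYP/def2-SVP, gave the barrier at B3LYP-D3(BJ)/def2-SVP to within 1.1 kcal/mol: on a next step of the class computed alike allow for that much. For this step too the sum came within the allowance: 6.0 kcal/mol, 0.3 kcal/mol from its barrier at B3LYP-D3(BJ)/def2-SVP; taken as it is, the barrier at B3LYP/def2-SVP misses that at B3LYP-D3(BJ)/def2-SVP by 2.4 kcal/mol; this step is itself among the 308 steps counted.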